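`[CH2:8]=[S+:3][O-:9].O=[N+]([O-])c1cccc([C:1]#[CH:2])c1>>O=[N+]([O-])c1cccc([C:1]2=[CH:2][O:9][S:3][CH2:8]2)c1`

`[CH2:8]=[S+:3][O-:9].FC(F)(F)[C:1]#[CH:2]>>FC(F)(F)[C:1]1=[CH:2][O:9][S:3][CH2:8]1`

The two reactions shown share their class: either one, taken from left to right as drawn, is a 1,3-dipolar cycloaddition of a sulfine (a thiocarbonyl oxide) to an alkyne.

One group separates the two alkynes: the 3-nitrophenyl member carries a 3-nitrophenyl group on C1, where the trifluoromethyl member carries a trifluoromethyl group. On the left-hand side of each reaction stand two separate molecules: the sulfine, with its methylene carbon C8 double-bonded to S3 and S3 bonded to O9, and the terminal alkyne, with C1 triple-bonded to C2. S3 bears a formal positive charge and O9 a formal negative one. On the right-hand side stands a single molecule, with a five-membered ring of C1, C2, O9, S3 and C8. Two bonds form in both reactions: C8-C1 and O9-C2. C8-S3 drops to a single bond, C1-C2 is a double bond in the ring where the alkyne has a triple bond, and the formal charges on S3 and O9 are gone. The changed group sits directly on C1, an atom whose bonds change, on both sides: on the alkyne carbon at the left, on the ring carbon at the right. In the 3-nitrophenyl member the nitro group stands further off, on the benzene ring, meta to the carbon joined to C1.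

The reaction energies compared come from the single level B3LYP-D3(BJ)/def2-SVP, for the gas phase; one definition serves both members: right-hand side less left-hand side, taken between the separate, relaxed molecules of the two sides; the same structures, optimised at B3LYP-D3(BJ)/def2-SVP, are used for both kinds of energy, and the harmonic frequencies come from that level; reaction energies are ranked with their signs, the more negative being the lower, and not ranked at 1.0 kcal/mol or less apart; in the free energies the temperature is 298.15 K and each molecule is an ideal gas at 1 atm; both reactions join two molecules into one; the entropy lost with the free motion of two molecules enters only the free energy, with a plus sign.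

For the reaction energy in electronic energy the calculation returns -66.6 kcal/mol for the 3-nitrophenyl member and -73.8 kcal/mol for the trifluoromethyl member; the trifluoromethyl member's reaction energy is the lower of the two, by 7.2 kcal/mol.

In free energy the reaction energy of the 3-nitrophenyl member is -49.2 kcal/mol and that of the trifluoromethyl member -57.0 kcal/mol; the two differ by 7.8 kcal/mol, with the trifluoromethyl member the lower.

The difference, the trifluoromethyl member's reaction energy less the 3-nitrophenyl member's, is itself a reaction energy: that of a formal exchange, the trifluoromethyl member's reaction run forwards and the 3-nitrophenyl member's run backwards.

On going from electronic energy to free energy the reaction energy of the 3-nitrophenyl member shifts by +17.4 kcal/mol, the one of the trifluoromethyl member by +16.8 kcal/mol; with its sign, the difference is -7.2 kcal/mol before and -7.8 kcal/mol after the change, 0.6 kcal/mol apart.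

The count for this class covers 566 pairs built from 461 reactions: signs aside, the median is 17.2 kcal/mol for a reaction energy's shift and 0.6 kcal/mol for a difference's change, and 1.0 kcal/mol bounds the change in eight pairs out of ten; of 435 pairs with a lower member in electronic energy, that member is still the lower in free energy in 403, the other one in none, and the call is too close in 32; that count includes this pair.

In the case of one more pair from this class, take the difference in free energy to be its value in electronic energy: within 1.0 kcal/mol of that value eight times out of ten; of the 435 ranked pairs the ranking survives in 403; for a single reaction energy the median shift is 17.2 kcal/mol, two times the difference's 0.6 kcal/mol or more; what is measured is the change of the kind of energy, not the error of the harmonic treatment.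

In this pair the difference changes by 0.6 kcal/mol, within the rule's 1.0 kcal/mol; and the trifluoromethyl member keeps the lower reaction energy from electronic energy to free energy.

How often such an estimate holds was counted on some computed cases of the class; for further cases it may hold less often.

The def2-SVP basis is too small for the bonds of oxidised sulfur. The electronic reaction energies are better taken from ωB97M-V/def2-TZVP, which on the same geometries gives -52.2 kcal/mol for the 3-nitrophenyl member and -60.1 kcal/mol for the trifluoromethyl member.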